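`CO[c:8]1[cH:4][cH:6]o[cH:3]1.c1coc([CH:9]=[O:7])n1`

The structures as drawn place a methoxy group on C8 of the furan `CO[c:8]1[cH:4][cH:6]o[cH:3]1` and a bromine on C8 of the furan `Br[c:8]1[cH:4][cH:6]o[cH:3]1`, and the partner in both reactions is the aldehyde `c1coc([CH:9]=[O:7])n1`. The methoxy member is drawn as `CO[c:8]1[cH:4][cH:6]o[cH:3]1.c1coc([CH:9]=[O:7])n1>>CO[C:8]1=[CH:4][C@H:6]2O[C@@H:3]1[C@@H:9](c1ncco1)[O:7]2`. The bromo member differs from it in the group on C8 and in nothing else. C3 and C6 are the two ring carbons bonded to the furan oxygen, and C9 and O7 are the carbon and oxygen of the aldehyde. Two bonds form, C3-C9 and C6-O7, while C9-O7 drops to a single bond and C8-C4 rises to a double bond. The varied group stands on neither of the forming bonds. Its carbon, C8, is bonded directly to C3, one end of C3-C9.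

From the structures, the forecaster reasoned that the furan would be the electron-rich partner and the aldehyde the electron-poor one. Anything that fed density into the furan should then reduce the barrier. A methoxy group on C8 was expected to push density onto C3 and to make that carbon more nucleophilic toward C9. It should also lift the occupied orbital of the furan toward the unoccupied orbital of the carbonyl. A bromine in the same place was expected to withdraw density inductively and to give only weak lone-pair donation. The forecaster concluded that the methoxy member would have the lower barrier, and it guessed a size for the gap.

Unless something else is named, an energy here is an electronic energy at ωB97M-V/def2-TZVP on geometries from B3LYP-D3(BJ)/def2-SVP in the gas phase and a barrier is counted from the separated molecules. The blind forecast that the methoxy member would have the lower barrier holds: the barrier in electronic energy above the separated molecules at ωB97M-V/def2-TZVP//B3LYP-D3(BJ)/def2-SVP in the gas phase for the methoxy member, 15.3 kcal/mol, is lower than that for the bromo member, 20.4 kcal/mol. As to the size of the gap, the blind forecast of 4.0 kcal/mol for the gap by which the methoxy member would lie below the other, both barriers taken in electronic energy above the separated molecules at ωB97M-V/def2-TZVP//B3LYP-D3(BJ)/def2-SVP in the gas phase, came out 1.1 kcal/mol too small, which counts as a hit. In the calculation, taken member against member, the barrier in electronic energy above the separated molecules at ωB97M-V/def2-TZVP//B3LYP-D3(BJ)/def2-SVP in the gas phase of the bromo member lies 5.1 kcal/mol above that of the methoxy member.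

The optimised structures of the two saddle points come next. By bond order is meant the Wiberg bond order in the IAO basis, at B3LYP-D3(BJ)/def2-SVP. C3-C9 has one end on the neighbour of C8, and the questions start there. The two members are about the same in the C3-C9 distance, the share of its change in bond order that C3-C9 has made and the share of its change in bond order that C6-O7 has made, all at the transition state. The distances themselves are 1.88 Å for C3-C9 and 2.00 Å for C6-O7 at the transition state of the methoxy member, and 1.91 Å for C3-C9 and 1.94 Å for C6-O7 at the transition state of the bromo member. The second forming bond is C6-O7, with its end on the far side of the ring from C3. C6-O7 at the transition state of the bromo member, 1.94 Å, is shorter than that bond at the transition state of the methoxy member, 2.00 Å. Between the two forming bonds, at the transition state of the methoxy member, C6-O7 is less advanced than C3-C9. Along the path, the transition state is central in both members.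

The step ends at the bridged products. The reaction energy in electronic energy between the separate, relaxed molecules of the two sides at ωB97M-V/def2-TZVP//B3LYP-D3(BJ)/def2-SVP in the gas phase for the bromo member, -1.1 kcal/mol, is higher than that for the methoxy member, -5.7 kcal/mol. The barriers can be read once more with the method of the geometries. The barrier in electronic energy above the separated molecules at B3LYP-D3(BJ)/def2-SVP in the gas phase for the bromo member, 20.2 kcal/mol, is higher than that for the methoxy member, 14.9 kcal/mol.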